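Two bonds have to be made in `CC(C)(C)[CH:8]=[C:9]=O.CC(C)[CH:5]=[O:3]>>CC(C)[C@H:5]1[C@H:8](C(C)(C)C)[C:9](=O)[O:3]1`: C8-C5 and C9-O3. As drawn, from left to right, this step is a [2+2] cycloaddition of a ketene with a carbonyl compound to a beta-lactone. The ketene, `CC(C)(C)[CH:8]=[C:9]=O`, has a cumulated chain of C8, C9 and an oxygen atom that carries no label. C8 bears one hydrogen and a tert-butyl group. C9 bears no hydrogen: it has a double bond to C8 and a second double bond to the unlabelled oxygen. The aldehyde, `CC(C)[CH:5]=[O:3]`, has its carbonyl group between C5 and O3. C5 bears one hydrogen and an isopropyl group, and O3 is bonded to C5 alone. Neither molecule holds a ring or a formal charge. The new connections pair the atoms across the two molecules: C8 of the ketene meets C5 of the aldehyde, and C9 of the ketene meets O3 of the aldehyde. In the same step, C8-C9 drops to a single bond and C5-O3 drops to a single bond. All atoms of both molecules stand in the product, `CC(C)[C@H:5]1[C@H:8](C(C)(C)C)[C:9](=O)[O:3]1`. What is new in it is a four-membered ring of C5, C8, C9 and O3, in which O3 links C5 to C9 and C9 keeps the unlabelled oxygen as its carbonyl oxygen. C5 and C8 are now stereocentres, each with a configuration defined in the drawn product.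

Electronic energies in the gas phase, barriers from the separated molecules; both levels on geometries from B3LYP-D3(BJ)/def2-SVP. 23.9 kcal/mol at M06-2X/def2-TZVP, 22.3 kcal/mol at ωB97M-V/def2-TZVP: this step's barrier moves by -1.6 kcal/mol between the two. That move has a median of -0.9 kcal/mol in its class (357 steps computed alike) and runs from -1.3 kcal/mol to 0.0 kcal/mol in eight of ten: this step lies under the lower end of that span. In eight of ten or more of these steps the class's median, added to the barrier at M06-2X/def2-TZVP, gave the barrier at ωB97M-V/def2-TZVP to within 0.9 kcal/mol: on a next step of the class computed alike allow for that much. For this step the sum is 23.0 kcal/mol and the barrier at ωB97M-V/def2-TZVP 22.3 kcal/mol: 0.7 kcal/mol apart, within the allowance.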